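Groups first, read straight off the drawing: `CN(C)C(=O)[CH:9]=[N+:2]=[N-:7].C[C:1]#[C:3]Br>>CN(C)C(=O)[C@H:9]1[N:2]=[N:7][C:1](C)=[C:3]1Br`. The step drawn here, read from left to right, is a 1,3-dipolar cycloaddition of a diazo compound to an alkyne.

Note to self on the diazo partner: C9 carries one hydrogen and the carbonyl carbon of a dimethylamide group, and it is double-bonded to N2. N2 bears the formal plus charge and is double-bonded to the terminal nitrogen N7, which bears the formal minus charge. That makes a chain of three atoms, C9, N2 and N7, with the dimethylamide group on its carbon end. The other molecule is a short alkyne with two substituents: C1 carries a methyl group, C3 carries a bromine atom, and the two carbons are joined by a triple bond.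

Now the pairing, as drawn. The carbon end of the chain meets the bromine-bearing carbon, and the nitrogen end meets the methyl-bearing carbon. Two bonds form. C9-C3 is a new bond between two carbon atoms, and N7-C1 is a new bond between nitrogen and carbon. C9-N2 drops to a single bond. C3-C1, a triple bond in the alkyne, drops to a double bond. Between N2 and N7 the drawing has a double bond on both sides of the arrow. No bond breaks as drawn, and the product carries neither formal charge.

What is new in the product is a five-membered ring holding all five of these atoms. C9 is now a stereocentre that keeps its hydrogen and the dimethylamide group, while the bromine and the methyl group sit on the new ring double bond.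

Gas phase, electronic energies, barriers from the separated molecules; the geometries come from B3LYP-D3(BJ)/def2-SVP. This step's barrier reads 15.1 kcal/mol at B3LYP-D3(BJ)/def2-SVP and 20.0 kcal/mol at ωB97M-V/def2-TZVP, a move by +4.9 kcal/mol. That move has a median of +3.7 kcal/mol in its class (226 steps computed alike) and runs from +2.8 kcal/mol to +6.4 kcal/mol in eight of ten: this step lies inside that span. For a next step of this class computed alike: add the class's median to the barrier at B3LYP-D3(BJ)/def2-SVP and allow for 2.7 kcal/mol: so near the sum came to the barrier at ωB97M-V/def2-TZVP in eight of ten or more of these steps. For this step too the sum came within the allowance: 18.8 kcal/mol, 1.2 kcal/mol from its barrier at ωB97M-V/def2-TZVP.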